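`COC(=O)C[C:9]#[N+:3][S-:6].c1ccc([C:8]#[CH:7])nc1>>COC(=O)C[c:9]1[n:3][s:6][c:8](-c2ccccn2)[cH:7]1`

`COC(=O)C[C:9]#[N+:3][S-:6].c1cc([C:8]#[CH:7])co1>>COC(=O)C[c:9]1[n:3][s:6][c:8](-c2ccoc2)[cH:7]1`

The two reactions drawn here belong to one class: read from left to right, each is a 1,3-dipolar cycloaddition of a nitrile sulfide to an alkyne.

The single change between the two drawings sits on C8: the 2-pyridyl member has a 2-pyridyl group there, the 3-furyl member a 3-furyl group. That group stands directly on a reacting atom, with C8 as the inner carbon of the alkyne. The pyridine ring has six atoms, and its nitrogen is the neighbour of the ring carbon bonded to C8. The furan ring has five atoms, and one ring carbon lies between its oxygen and the ring carbon bonded to C8. Otherwise the alkynes are alike: C7-C8 is a triple bond, and C7 is the terminal carbon with its hydrogen.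

The dipole is the same molecule in both members, a methyl ester whose methylene group is attached to C9. C9 is triple-bonded to N3, which has a formal plus charge, and N3 is bonded to S6, which has a formal minus charge.

Two bonds form in each member: C9-C7 and S6-C8. The drawing has no bond that breaks. C9-N3 and C7-C8 both stay in place as bonds of the new ring.

Each product is an isothiazole, a five-membered ring running C9, N3, S6, C8, C7. C9 has the methylene ester arm, C7 has its hydrogen, and C8 has the 2-pyridyl or 3-furyl group, right beside S6.

No lower barrier is named where the two lie within 1.0 kcal/mol; the two barriers have the same kind of zero: the separated molecules; every barrier below is computed at B3LYP-D3(BJ)/def2-SVP in the gas phase; each structure is optimised at B3LYP-D3(BJ)/def2-SVP, and the harmonic frequencies are computed on it at the same level; the free energies are for 298.15 K, each molecule taken as an ideal gas at 1 atm; two freely moving molecules have become one body at the saddle point, which trades translation and rotation for vibration, and the free energy counts this trade where the electronic energy does not.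

The 2-pyridyl member comes to a barrier of 3.2 kcal/mol in electronic energy, the 3-furyl member to one of 5.2 kcal/mol; the gap is 2.0 kcal/mol, and the lower barrier is the 2-pyridyl member's.

In free energy one finds a barrier of 16.8 kcal/mol for the 2-pyridyl member and of 18.1 kcal/mol for the 3-furyl member: the two lie 1.3 kcal/mol apart, and the 2-pyridyl member has the lower barrier.

The 2-pyridyl member's barrier moves by +13.6 kcal/mol from electronic energy to free energy, the 3-furyl member's by +12.9 kcal/mol; the 3-furyl member's barrier less the 2-pyridyl member's makes a gap of +2.0 kcal/mol before the change and of +1.3 kcal/mol after, a move of 0.7 kcal/mol.

Over 343 counted pairs, made of 273 reactions of this class, barriers move by 11.8 kcal/mol in the median, gaps by 0.4 kcal/mol, each taken without its sign; in eight of ten pairs the gap moves by 1.0 kcal/mol at most; among the 116 pairs with a called gap in electronic energy the order is the same in free energy for 84, the other way round for none and too close to call for 32; the count takes in this pair too.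

Should a further pair of this class come up, the gap in free energy is estimated as the gap in electronic energy, plus or minus 1.0 kcal/mol in eight cases of ten; a single barrier is another matter: its median move, 11.8 kcal/mol, is at least twice the gap's, 0.4 kcal/mol; how true the harmonic treatment is lies outside these numbers.

This pair's own move of the gap, 0.7 kcal/mol, lies within the 1.0 kcal/mol that covers eight cases of ten; the order of the two holds, with the 2-pyridyl member the lower in electronic energy as in free energy.

How often such an estimate holds was counted on some computed cases of the class; for further cases it may hold less often.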